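`C[C:1](=O)[N:9](C)/[C:3](C)=[N:2]/CC#N`

An acetyl group and a methyl group sit on N9, a second methyl group sits on C3, and a cyanomethyl group sits on N2 in the reaction `C[C:1](=O)[N:9](C)/[C:3](C)=[N:2]/CC#N>>C[C:1](=O)[N:2](CC#N)/[C:3](C)=[N:9]/C`. The step drawn here, read from left to right, is a 1,3-shift of an acyl group between the two nitrogens of an amidine. The reactant holds four reacting atoms in a chain: C1, N9, C3 and N2. C1 is the carbonyl carbon of the acetyl group, with a double bond to oxygen, a single bond to the acetyl methyl carbon and a single bond to N9. N9 has three neighbours, namely C1, its methyl carbon and C3, and it carries no hydrogen. C3 also has three neighbours: N9 through a single bond, N2 through a double bond, and its methyl carbon. N2 has two neighbours, C3 and the methylene carbon of the cyanomethyl group. That methylene carbon links N2 to the cyano group, and the cyano carbon stands two bonds from N2. C1 and N2 share no bond in the reactant, and N9 and C3 stand between them. Neither molecule as drawn contains a ring or carries a formal charge, and the two are isomers. Four bonds change. C1-N2 forms and C1-N9 breaks, so one bond forms and one breaks. N9-C3 rises to a double bond, and C3-N2 drops to a single bond. The carbonyl group, the cyano group and the three methyl groups appear unchanged on each side. In the product, N2 bears the acetyl group, the cyanomethyl group and C3, while N9 bears its methyl group and a double bond to C3. Both barriers count from the reactant at its lowest located minimum, at B3LYP-D3(BJ)/def2-SVP, with geometries and harmonic frequencies of that level, as an ideal gas at 298.15 K and 1 atm; in this class one molecule passes through the saddle point. Added here are the changes in zero-point energy and thermal enthalpy and the entropy term, which is minus the temperature times the change in entropy. 29.2 kcal/mol in electronic energy, 27.8 kcal/mol in free energy: a correction of -1.4 kcal/mol. 59 reactions of the class are counted: their median correction is -1.3 kcal/mol, and four of five run from -2.1 kcal/mol to -0.5 kcal/mol; here it lies inside that range. For a further reaction of the class: its electronic barrier less 1.3 kcal/mol, margin 0.8 kcal/mol: enough in at least four of five counted reactions. Here: 29.2 kcal/mol less 1.3 kcal/mol leaves 27.9 kcal/mol, against 27.8 kcal/mol computed: 0.1 kcal/mol apart, inside the margin.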